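I start with what is drawn. The reactant is `[H]/[N:3]=[CH:2]/[NH:8][C:1](=O)[NH2:7]`. C1 is a carbonyl carbon. It carries an oxygen, the amino nitrogen N7 and the nitrogen N8. N8 sits between C1 and C2. C2 is a methine carbon, double-bonded to the imine nitrogen N3. H7 is one of the hydrogens on N7.

Now the products, `[NH2:3][CH+:2][NH-:8]` and `O=[C:1]=[NH:7]`. H7 ends up on N3, so N3-H7 forms. N7-H7 breaks. C1-N8 breaks, and the molecule falls into two fragments. N7 stays on C1, and N7-C1 rises to a double bond, while C2-N3 drops to a single bond. I count the atoms that take part: C1, N8, C2, N3, H7, N7. At the saddle point the reacting atoms form a ring of six atoms. One hydrogen travels across it while the link between the two parts opens.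

The saddle point and the minima on both sides were optimised at B3LYP-D3(BJ)/def2-SVP. Every other level is a single point on those geometries.

What do I want to know? How high is the barrier at the level that found the geometries? What does it cost to end at the two fragments? How does each number come out at the other levels?

I fix the convention before any energy: what follows is electronic energy at B3LYP-D3(BJ)/def2-SVP in the gas phase wherever nothing else is named, with each barrier counted from the minimum at the reactant end of the path.

For the climb to the saddle point I get a barrier in electronic energy above the minimum at the reactant end of the path at B3LYP-D3(BJ)/def2-SVP in the gas phase that comes to 55.6 kcal/mol. The end of the path brings a 27.6 kcal/mol reaction energy in electronic energy between the minima at the two ends of the path at B3LYP-D3(BJ)/def2-SVP in the gas phase.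

Next I take away the dispersion term and keep the basis set. This single point yields a barrier in electronic energy above the minimum at the reactant end of the path at B3LYP/def2-SVP//B3LYP-D3(BJ)/def2-SVP in the gas phase that comes to 56.0 kcal/mol. As for the size of the change, at B3LYP-D3(BJ)/def2-SVP, in electronic energy, the D3(BJ) dispersion term moves the barrier, counted from the minimum at the reactant end of the path, by 0.4 kcal/mol, which counts as about the same. For the fragments the same level has a 26.0 kcal/mol reaction energy in electronic energy between the minima at the two ends of the path at B3LYP/def2-SVP//B3LYP-D3(BJ)/def2-SVP in the gas phase.

Then the third level. The computed result is a barrier in electronic energy above the minimum at the reactant end of the path at ωB97M-V/def2-TZVP//B3LYP-D3(BJ)/def2-SVP in the gas phase that comes to 56.4 kcal/mol. Beside it stands a 24.3 kcal/mol reaction energy in electronic energy between the minima at the two ends of the path at ωB97M-V/def2-TZVP//B3LYP-D3(BJ)/def2-SVP in the gas phase. I close with the shift: set against B3LYP-D3(BJ)/def2-SVP, ωB97M-V/def2-TZVP//B3LYP-D3(BJ)/def2-SVP moves the barrier, counted from the minimum at the reactant end of the path, by 0.7 kcal/mol, which counts as about the same, both in electronic energy in the gas phase.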